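`N#C[CH2:9][O:4][CH:6]=[O:3]`

Five atoms make up the ring in which the bonds change at the saddle point: H6, C6, O4, C9 and H9. What does each of them have to do? The starting molecule is `N#C[CH2:9][O:4][CH:6]=[O:3]`, a formate ester whose oxygen O4 carries a methylene carbon, C9, and that carbon also holds the cyano group. In the ring, C6-H6 breaks and C9-H9 breaks, while H6-H9 forms and leaves as `[H][H]`. The link C6-O4 breaks as well. O4-C9 rises to a double bond, which gives `N#CC=O`. What remains of the formyl group, C6 with O3, departs as `[C-]#[O+]`, with C6-O3 rising from a double to a triple bond. One molecule thus becomes three in a single step.

Reading the drawings tells which bonds change. It does not tell the height of the climb, and a height means nothing until its conventions are fixed. Which conventions apply? Here energies are given in electronic energy at B3LYP-D3(BJ)/def2-SVP in the gas phase, unless something else is named, and a barrier is counted from the minimum at the reactant end of the path. The saddle point and the minima on both sides of it were optimised at that same level, and every other level named below is a single point on those geometries.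

How high, then, is the barrier at the geometry's own level? The calculation gives a barrier of 69.7 kcal/mol in electronic energy above the minimum at the reactant end of the path at B3LYP-D3(BJ)/def2-SVP in the gas phase. And where does the path end, counted against its start? For that the calculation gives a reaction energy of 41.3 kcal/mol in electronic energy between the minima at the two ends of the path at B3LYP-D3(BJ)/def2-SVP in the gas phase.

What happens to the number when the same functional is taken without its dispersion term? According to the calculation, going from B3LYP-D3(BJ)/def2-SVP to B3LYP/def2-SVP//B3LYP-D3(BJ)/def2-SVP, in electronic energy in the gas phase, raises the barrier, counted from the minimum at the reactant end of the path, by 1.1 kcal/mol. The result is a barrier of 70.8 kcal/mol in electronic energy above the minimum at the reactant end of the path at B3LYP/def2-SVP//B3LYP-D3(BJ)/def2-SVP in the gas phase. Alongside it stands a reaction energy of 40.9 kcal/mol in electronic energy between the minima at the two ends of the path at B3LYP/def2-SVP//B3LYP-D3(BJ)/def2-SVP in the gas phase.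

What does another functional with another basis set give? The calculation finds that going from B3LYP-D3(BJ)/def2-SVP to ωB97M-V/def2-TZVP//B3LYP-D3(BJ)/def2-SVP, in electronic energy in the gas phase, raises the barrier, counted from the minimum at the reactant end of the path, by 2.9 kcal/mol. This leaves a barrier of 72.5 kcal/mol in electronic energy above the minimum at the reactant end of the path at ωB97M-V/def2-TZVP//B3LYP-D3(BJ)/def2-SVP in the gas phase. For the two ends of the path the calculation gives a reaction energy of 36.1 kcal/mol in electronic energy between the minima at the two ends of the path at ωB97M-V/def2-TZVP//B3LYP-D3(BJ)/def2-SVP in the gas phase.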